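`C1CC12[CH:2]=[CH:1][CH:4]=[CH:7]2.C[C:8](c1ccccc1)=[S:5]`

Which atoms of the two molecules become bonded in this step, and what stands at each of them on either side? As drawn, a spiro carbon stands next to C2 and C7, and a methyl and a phenyl group sit on C8, in `C1CC12[CH:2]=[CH:1][CH:4]=[CH:7]2.C[C:8](c1ccccc1)=[S:5]>>C[C@@:8]1(c2ccccc2)[C@@H:2]2C3(CC3)[C@@H:7]([CH:4]=[CH:1]2)[S:5]1`. As drawn, from left to right, this step is a hetero-Diels-Alder reaction of a diene with a thiocarbonyl compound.

The diene `[CH:1]1=[CH:2]C2([CH:7]=[CH:4]1)CC2` is a ring of five carbons, closed by that spiro carbon, with double bonds C2-C1 and C4-C7. The spiro carbon also belongs to a cyclopropane ring. C2 and C7, the ends of the diene, each carry one hydrogen. In the partner `C[C:8](=[S:5])c1ccccc1`, C8 and S5 are joined by a double bond, and S5 carries nothing else.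

The product `C[C@:8]1(c2ccccc2)[S:5][C@@H:7]2[CH:4]=[CH:1][C@H:2]1C21CC1` is one bicyclic molecule. Two bonds form: C2-C8 is a new bond between two carbons, and C7-S5 is a new bond between carbon and sulfur. C2-C1 drops to a single bond. C4-C7 drops to a single bond. C8-S5 drops to a single bond. C1-C4 rises to a double bond. A ring of six atoms closes through C2, C1, C4, C7, S5 and C8, and the spiro carbon spans C2 and C7 as a bridge of one atom. C8 is now bound to C2 and S5 as well as to its methyl and phenyl groups, and S5 is a ring sulfur between C8 and C7. C2, C7 and C8 are drawn with a defined configuration in the product.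

The comparison is of electronic energies in the gas phase; the two levels differ in how the energy is computed, not in the structures: the geometries are those of B3LYP-D3(BJ)/def2-SVP; by reaction energy is meant the difference between the separate, relaxed molecules of the two sides. From B3LYP-D3(BJ)/def2-SVP to ωB97M-V/def2-TZVP this step's reaction energy goes from -18.7 kcal/mol to -23.2 kcal/mol: the reaction energy shifts by -4.5 kcal/mol. Among the 160 steps counted for this class, the median shift is -3.8 kcal/mol, with eight of ten between -5.9 kcal/mol and -1.6 kcal/mol; this step, one of those counted, lies inside that span. As to a further step of the class, its reaction energy at B3LYP-D3(BJ)/def2-SVP less 3.8 kcal/mol stands for the one at ωB97M-V/def2-TZVP, allowing 2.2 kcal/mol, as far as that span reaches from the median; the margin tells how well the one level can stand in for the other in this class, not how accurate either is; in this class the margin exceeds half of the median shift (2.2 kcal/mol against 3.8 kcal/mol): eight of ten counted steps shift the same way, by anything from -5.9 kcal/mol to -1.6 kcal/mol, so the rule gives the direction rather than the size. For this step the rule yields -18.7 kcal/mol less 3.8 kcal/mol, that is -22.5 kcal/mol; the calculation at ωB97M-V/def2-TZVP has -23.2 kcal/mol; the two values lie 0.7 kcal/mol apart, inside the margin; if the 3.8 kcal/mol is left out, the gap comes to 4.5 kcal/mol.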